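Which bonds change in `C[C:6](=[O:9])[N:5](C)[SiH2:8]C1CC1>>C/[C:6]([O:9][SiH2:8]C1CC1)=[N:5]\C`, and how high is the barrier of this step?

Start with the reacting atoms in the left-hand structure, `C[C:6](=[O:9])[N:5](C)[SiH2:8]C1CC1`. C6 carries a methyl group, a double bond to O9 and a single bond to N5, which makes it the carbonyl carbon of an amide. N5 carries a methyl group of its own, C6 and Si8, and it has no hydrogen on it. Si8 carries two hydrogens, a cyclopropyl group and N5. The cyclopropyl group is a three-membered ring of carbon atoms, and it is drawn the same on both sides of the arrow. Along the chain, Si8 is bonded to N5, N5 to C6 and C6 to O9, so Si8 and O9 stand three bonds apart in the reactant.

Now take the right-hand structure, `C/[N:5]=[C:6](\C)[O:9][SiH2:8]C1CC1`. Si8 is bonded to O9 here, and its link to N5 is gone. Si8 still carries its two hydrogens and the cyclopropyl group, so it has four neighbours on both sides of the arrow. C6 and N5 each keep their methyl group, C6 and N5 are joined by a double bond, and C6 and O9 are joined by a single bond. The product is an imidate with silicon on its oxygen. Both sides hold the same atoms, and no second molecule enters. The change is therefore a transfer of the silyl group inside one molecule, from nitrogen to oxygen. The carbon skeleton is untouched, and no bond to hydrogen takes part. One bond to silicon forms, one bond to silicon breaks, and the carbon-nitrogen and carbon-oxygen links exchange their orders.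

What remains is the height of the barrier for this transfer.

Energies are electronic, at B3LYP-D3(BJ)/def2-SVP; the barrier is counted from the minimum at the reactant end of the path; each number in a solvent rests on single points at the gas-phase geometries and is set against the gas phase; 0.5 kcal/mol or less counts as about the same. The calculation finds a barrier of 15.1 kcal/mol in the gas phase for the transfer of Si8 from N5 to O9. For acetonitrile, the conductor-like model leaves the barrier unchanged to the tenth of a kcal/mol; SMD lowers it by 0.5 kcal/mol: both count as about the same as in the gas phase. For toluene, the conductor-like model leaves the barrier unchanged to the tenth of a kcal/mol; SMD lowers it by 0.1 kcal/mol: both count as about the same as in the gas phase. Acetonitrile and toluene leave the barrier about where the other does, 0.0 kcal/mol apart, both in the conductor-like model. The charges are IAO charges. The labelled atoms are, as drawn, the amide nitrogen N5, the carbonyl carbon C6, the silicon Si8 and the carbonyl oxygen O9: Si8-O9 forms, Si8-N5 breaks, N5-C6 rises to a double bond and C6-O9 drops to a single bond. At the transition state the labelled atoms bear about as much charge, signs aside, as at the reactant end of the path. Of every 100 steps computed alike whose labelled atoms bear about as much charge, signs aside, at the transition state, acetonitrile in the conductor-like model lowers the barrier in 48, leaves it about the same in 35 and raises it in 17: this step is one of the 35 with about the same barrier; in SMD acetonitrile leaves this step's barrier about the same.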